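`CC(C)[C:3]#[N+:7][O-:8].CS[C:9]#[C:4]C>>CS[c:9]1[c:3](C(C)C)[n:7][o:8][c:4]1C`

`CC(C)[C:3]#[N+:7][O-:8].C[C:4]#[C:9]Br>>CC(C)[c:3]1[n:7][o:8][c:4](C)[c:9]1Br`

The pair shown is made of two reactions of a single class: each time, from left to right as drawn, a 1,3-dipolar cycloaddition of a nitrile oxide to an alkyne.

The methylthio member and the bromo member both begin with the same nitrile oxide, `CC(C)[C:3]#[N+:7][O-:8]`, which has an isopropyl group on C3 and formal charges on N7 and O8. The other molecule on the left-hand side is in each case an alkyne with the triple bond C9-C4 and a methyl group on C4: `CS[C:9]#[C:4]C` in the methylthio member, `C[C:4]#[C:9]Br` in the bromo member. The right-hand side holds one molecule in each case, `CS[c:9]1[c:3](C(C)C)[n:7][o:8][c:4]1C` and `CC(C)[c:3]1[n:7][o:8][c:4](C)[c:9]1Br`, with a ring of five atoms in the sequence C3, N7, O8, C4, C9. It has two bonds that the left-hand side lacks, C3-C9 and O8-C4, and these close the ring. No pair of bonded atoms is parted: C3-N7 and C9-C4, drawn as triple bonds on the left, stand as ring bonds on the right, and the right-hand side carries no formal charge. The one group that is changed is the substituent on C9: a methylthio group in the methylthio member, a bromine atom in the bromo member. On the left-hand side it stands on an alkyne carbon, and on the right-hand side on a ring carbon between C3 and C4. On each side the group is bonded directly to C9, an atom of the new bond C3-C9.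

A reaction energy is, for both members, the difference between the separate, relaxed molecules of the two sides, left-hand side subtracted from right-hand side; lower means more negative or less positive, and a lower member is named only where the two differ by more than 1.0 kcal/mol; what is compared throughout is the electronic reaction energy at B3LYP-D3(BJ)/def2-SVP; the same structures, those optimised in the gas phase, are used in both media.

In the gas phase the reaction energy of the methylthio member is -81.9 kcal/mol and that of the bromo member -85.4 kcal/mol; the bromo member's reaction energy is the lower of the two, by 3.5 kcal/mol.

For the reaction energy in a conductor-like polarizable continuum model of toluene the calculation returns -80.5 kcal/mol for the methylthio member and -84.0 kcal/mol for the bromo member, so that the bromo member lies 3.5 kcal/mol lower.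

Run the bromo member's reaction forwards and the methylthio member's backwards, on paper: the energy of that exchange is the bromo member's reaction energy less the methylthio member's.

On going from the gas phase to the conductor-like model of toluene the reaction energy of the methylthio member shifts by +1.4 kcal/mol, the one of the bromo member by +1.4 kcal/mol; the difference is -3.5 kcal/mol both times: unchanged to the tenth.

In this class, where 245 pairs of 172 reactions are counted, this change of medium shifts a reaction energy by 1.2 kcal/mol and the difference within a pair by 0.2 kcal/mol, median sizes; in eight pairs out of ten the difference changes by at most 0.4 kcal/mol; 156 pairs can be ranked in the gas phase, and in the conductor-like model of toluene the ranking is unchanged in 147, reversed in none and lost, as too close, in 9; this pair was itself counted for the class.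

Given a further pair from this class, the difference in the gas phase serves as the estimate in the conductor-like model of toluene, to within 0.4 kcal/mol eight times out of ten; the lower member stays the lower in 147 of 156 pairs that can be ranked; single reaction energies are shifted at least twice as much, 1.2 kcal/mol against 0.2 kcal/mol in the median; what is measured is the change of medium, not the error of the continuum model.

In this pair the difference is the same to the tenth at both settings, within the rule's 0.4 kcal/mol; the ranking is the same both times: the bromo member lies lower in the gas phase and in the conductor-like model of toluene.

How often such an estimate holds was counted on some computed cases of the class; for further cases it may hold less often.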